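On seeing `N[C:7]#[C:1][C:9]([NH2:8])=O` next to `N[C:7]([NH2:8])=[C:1]=[C:9]=O`, the forecaster thought of a shift of the amide nitrogen along a chain of three carbons. The drawn structures say that much plainly. N8 sits on the carbonyl carbon C9 in the starting material and on C7 in the product. C7 already carries an amino group, and C1 lies between C7 and C9. So C9-N8 breaks, N8-C7 forms, and the reacting atoms N8, C9, C1 and C7 close a ring of four atoms on the way.

The forecaster reasoned that N8 would have to bridge C9 and C7 at once. It reasoned that the carbon chain should bend for this, and that the triple bond would have to give up its straight line. The forecaster argued that the lone pair on nitrogen and the old bond to C9 could not be lined up with both carbons in one motion, so a costly climb was expected. Some relief was expected from the amino group on C7: the forecaster pictured it pushing electrons through the triple bond toward the carbonyl group, so that C7 should accept an incoming nitrogen. Against that, the forecaster judged the amide nitrogen to be a poor attacker, and it thought that cutting the amide bond to leave a ketene would cost energy of its own. The forecaster concluded that the barrier would be high. It expected the saddle point to lie near the middle of the path. Both contacts of N8 were expected to be stretched to a like degree, and the breaking one was guessed to be the longer of the two.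

Now to what the computed path looks like. It connects the two structures directly: the path has a single stage. The saddle point carries a single imaginary frequency of 545i cm-1, and in that motion N8-C7 makes up 88% of the stretching of the two forming and breaking bonds in the imaginary mode.

The geometry comes next, starting with the new contact. The optimised saddle point has N8-C7 at 1.82 Å at the transition state. The forecast of 1.80 Å for N8-C7 came out 0.02 Å too short, which counts as a hit. For scale, the finished bond in the ketene shows N8-C7 at 1.37 Å at the product end of the path.

The old amide bond starts from C9-N8 at 1.37 Å at the reactant end of the path. In the four-atom ring the calculation finds C9-N8 at 1.59 Å at the transition state. On this distance, the forecast of 1.85 Å for C9-N8 came out 0.26 Å too long.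

How far has the bonding itself moved at that point? A word on the terms: by bond order is meant the Wiberg bond order in the IAO basis, by charge the IAO charge, at B3LYP-D3(BJ)/def2-SVP. Counted that way, N8-C7 stands at 42% of its change in bond order at the transition state, and C9-N8 stands at 36% of its change in bond order. The carbon chain can be read alongside, with C1-C7 with a bond order of 1.89 and C9-C1 with a bond order of 1.10. For the pair of bonds to nitrogen, on average the two forming and breaking bonds stand at 39% of their change in bond order. As to where the saddle point lies along the path, the blind forecast that the transition state would be central does not hold: the saddle point is early.

What remains is the height of the climb. For the energies, what follows is electronic energy at ωB97M-V/def2-TZVP on geometries from B3LYP-D3(BJ)/def2-SVP in the gas phase wherever nothing else is named, with each barrier counted from the minimum at the reactant end of the path. The two ends of the path are separated by a -6.3 kcal/mol reaction energy in electronic energy between the minima at the two ends of the path at ωB97M-V/def2-TZVP//B3LYP-D3(BJ)/def2-SVP in the gas phase. The migration of N8 from C9 to C7 has to pass a barrier in electronic energy above the minimum at the reactant end of the path at ωB97M-V/def2-TZVP//B3LYP-D3(BJ)/def2-SVP in the gas phase that comes to 58.5 kcal/mol. Against that figure, the blind forecast of 50.0 kcal/mol for the barrier in electronic energy above the minimum at the reactant end of the path at ωB97M-V/def2-TZVP//B3LYP-D3(BJ)/def2-SVP in the gas phase came out 8.5 kcal/mol too low.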